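Look at what sits around the reacting atoms in `C[C:9](C)(c1ccccc1F)[C:6](=[O:2])[N-:8][Br:3]`. C6 is a carbonyl carbon: it carries O2 and is joined to N8. N8 bears the formal negative charge and also the bromine, Br3. On the other side of C6 stands C9, a carbon with four carbon neighbours: C6, two methyl groups and a phenyl ring with a fluorine on the ring carbon beside the point of attachment.

Now read the whole step from left to right: `C[C:9](C)(c1ccccc1F)[C:6](=[O:2])[N-:8][Br:3]>>C[C:9](C)(c1ccccc1F)[N:8]=[C:6]=[O:2].[Br-:3]`. What has to change? C9-C6 breaks and N8-Br3 breaks. C9-N8 forms, so C9 and its three groups end up on nitrogen. C6-N8 rises to a double bond, and Br3 leaves as an anion. The step drawn here, read from left to right, is a Hofmann rearrangement of an N-haloamide anion to an isocyanate and a halide ion.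

So how high is the barrier? Before you answer, ask two more questions. In which kind of energy do you quote it? And from which point do you count? Unless something else is named, an energy here is an electronic energy at ωB97M-V/def2-TZVP on geometries from B3LYP-D3(BJ)/ma-def2-SVP (with p functions on hydrogen) in a conductor-like polarizable continuum model of water and a barrier is counted from the reactant at its lowest located minimum; the geometries were optimised in that medium too.

Start with the bare electronic energy. For this saddle point the calculation gives a barrier of 21.3 kcal/mol at ωB97M-V/def2-TZVP//B3LYP-D3(BJ)/ma-def2-SVP (with p functions on hydrogen) in a conductor-like polarizable continuum model of water, in electronic energy, above the reactant at its lowest located minimum. Add the zero-point energy and you arrive at a barrier of 19.6 kcal/mol at ωB97M-V/def2-TZVP//B3LYP-D3(BJ)/ma-def2-SVP (with p functions on hydrogen) in a conductor-like polarizable continuum model of water, in electronic energy with zero-point energy, above the reactant at its lowest located minimum.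

What comes next? The enthalpy of activation is the enthalpy difference between the saddle point and the reactant. Here you have a barrier of 19.9 kcal/mol at ωB97M-V/def2-TZVP//B3LYP-D3(BJ)/ma-def2-SVP (with p functions on hydrogen) in a conductor-like polarizable continuum model of water, in enthalpy, above the reactant at its lowest located minimum.

Then take free energy, first with all modes harmonic, and you get a barrier of 18.7 kcal/mol at ωB97M-V/def2-TZVP//B3LYP-D3(BJ)/ma-def2-SVP (with p functions on hydrogen) in a conductor-like polarizable continuum model of water, in free energy (harmonic, 1 atm), above the reactant at its lowest located minimum. Treat the low modes after Grimme and you reach a barrier of 19.0 kcal/mol at ωB97M-V/def2-TZVP//B3LYP-D3(BJ)/ma-def2-SVP (with p functions on hydrogen) in a conductor-like polarizable continuum model of water, in free energy (low modes after Grimme, 1 atm), above the reactant at its lowest located minimum. Now switch the standard state. The harmonic treatment gives a barrier of 18.7 kcal/mol at ωB97M-V/def2-TZVP//B3LYP-D3(BJ)/ma-def2-SVP (with p functions on hydrogen) in a conductor-like polarizable continuum model of water, in free energy (harmonic, 1 M), above the reactant at its lowest located minimum. With the Grimme treatment you have a barrier of 19.0 kcal/mol at ωB97M-V/def2-TZVP//B3LYP-D3(BJ)/ma-def2-SVP (with p functions on hydrogen) in a conductor-like polarizable continuum model of water, in free energy (low modes after Grimme, 1 M), above the reactant at its lowest located minimum.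

And the starting point? So far you have counted from the reactant at its lowest located minimum. The minimum at the reactant end of the path is a starting point of its own, and from it the calculation yields a barrier of 21.3 kcal/mol at ωB97M-V/def2-TZVP//B3LYP-D3(BJ)/ma-def2-SVP (with p functions on hydrogen) in a conductor-like polarizable continuum model of water, in electronic energy, above the minimum at the reactant end of the path.

Where does the step lead? On the right you find `CC(C)(N=C=O)c1ccccc1F` and `[Br-]`. The step has a reaction energy of -42.2 kcal/mol at ωB97M-V/def2-TZVP//B3LYP-D3(BJ)/ma-def2-SVP (with p functions on hydrogen) in a conductor-like polarizable continuum model of water, in electronic energy, between the minima at the two ends of the path. It also has a reaction energy of -44.6 kcal/mol at B3LYP-D3(BJ)/ma-def2-SVP (with p functions on hydrogen) in a conductor-like polarizable continuum model of water, in electronic energy, between the minima at the two ends of the path.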